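Take the bonds that have to be made and broken in `[BH3-:3][NH3+:8].C[Si](C)(C)C[CH:6]=[O:5]>>[BH2:3][NH2:8].C[Si](C)(C)C[CH2:6][OH:5]`: H8-O5 and H3-C6 form, H8-N8 and B3-H3 break. That makes two bonds formed and two broken, and you can read all four off the labels. The step drawn here, read from left to right, is a transfer of two hydrogens from an amine borane to a carbonyl group.

What are the molecules? On the left stands `[BH3-:3][NH3+:8]`, one boron joined to one nitrogen, drawn with a formal negative charge on B3 and a formal positive charge on N8. Each of these two atoms carries three hydrogens. Beside it stands the aldehyde `C[Si](C)(C)C[CH:6]=[O:5]`, whose carbonyl group is made of C6 and O5. On the right you find `[BH2:3][NH2:8]` and the alcohol `C[Si](C)(C)CCO`. In `[BH2:3][NH2:8]` the formal charges on B3 and N8 are gone, and each of the two atoms carries two hydrogens.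

Which hydrogen goes where? H8 goes from N8 to O5, so the carbonyl oxygen of the aldehyde becomes the hydroxyl oxygen of the alcohol. H3 goes from B3 to C6, so the carbonyl carbon becomes a carbon with two hydrogens. C6-O5 drops to a single bond. In the alcohol, C6 has four neighbours: the former H3, the hydrogen it had in the aldehyde, O5 and a methylene carbon.

How many atoms should you keep your eye on? Six: B3, N8, H8, H3, C6 and O5. Every bond named so far runs between two of them.

And what do the reacting atoms bear? At the boron and the nitrogen you see hydrogens alone: B3 keeps two hydrogens besides H3, and N8 keeps two hydrogens besides H8. O5 is bonded to C6 and to nothing else in the aldehyde. C6 carries one hydrogen and the methylene carbon, and that methylene carbon carries a trimethylsilyl group, a silicon atom with three methyl groups. The silicon therefore stands one carbon away from C6. This trimethylsilylmethyl group on C6 is the one group other than hydrogen on B3, N8, C6 or O5, leaving aside the bonds among those atoms.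

Energies are electronic, at B3LYP-D3(BJ)/def2-SVP in the gas phase, counted from the complex of the two partners; how far a bond has come means the share made of its change in Wiberg bond order between the path's two ends. The barrier comes to 16.4 kcal/mol, the reaction energy to -9.5 kcal/mol. At the saddle point H8-O5 measures 1.33 Å (bond order 0.32), H3-C6 measures 1.41 Å (bond order 0.41), H8-N8 measures 1.17 Å (bond order 0.57) and B3-H3 measures 1.36 Å (bond order 0.53). 38%: so far, on the mean, the four forming and breaking bonds have come at the saddle point; over 97 steps of the class, computed alike, the median is 38%, and the middle eight tenths run from 35% to 41%: this step lies inside that span. These steps split at their median reaction energy, -15.3 kcal/mol: the more downhill half has its saddle points at a median of 38%, the other half at 39%: within a point of each other: in this class the two halves do not part; this step is of the less downhill half. Three classes, computed alike and ordered by their median reaction energies, each with that median and, behind it, the median of how far the bonds have come at its saddle points: 205 steps of the kind a 1,3-dipolar cycloaddition of a nitrile sulfide to an alkyne: -75.4 kcal/mol, 18%; this step's own class, 97 steps: -15.3 kcal/mol, 38%; 210 steps of the kind an electrocyclic ring opening of a cyclobutene: -9.5 kcal/mol, 45%. Eight of ten or more of the steps of this step's class keep within 3 points of its median; allow for as much on a next step of the class.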